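`N#C[C:4]1=[C:8](Oc2ccccc2)[O:10][C:9](=[O:3])[C:7]1=[O:5]`

Take nothing on trust, and start from the drawing. The reactant holds a five-membered ring. In that ring C9 carries O3 as a carbonyl group and stands between the ring oxygen O10 and C7. C7 carries O5 as a second carbonyl group. C4, the neighbour of C7, bears the cyano group. C8, the neighbour of C4, bears the phenoxy group and is joined to O10. The step as drawn is `N#C[C:4]1=[C:8](Oc2ccccc2)[O:10][C:9](=[O:3])[C:7]1=[O:5]>>N#C[C:4]([C:8](Oc1ccccc1)=[O:10])=[C:7]=[O:5].[C-:9]#[O+:3]`. As drawn, from left to right, this step is a loss of carbon monoxide from a furan-2,3-dione to an alpha-oxoketene. Two bonds break, O10-C9 and C9-C7, so C9 leaves with O3.

From these structures the forecaster expected a sharply uneven break. The forecaster reasoned that C9-C7 should stretch first, since it joins two carbonyl carbons and its loss would let C7 take on ketene character. O10-C9 was expected to linger as a weakening contact until the carbon monoxide departed. The forecaster pictured a path in two stages, with one bond well advanced and the other only beginning. The forecaster assumed a nearly thermoneutral step, so the transition state should sit at the centre of the path. The forecaster judged that such diones would need heating, and it reasoned that the push and pull between the cyano and phenoxy groups should lower the barrier somewhat.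

First the terms of every number: unless the sentence names something else, read every energy as electronic energy at B3LYP-D3(BJ)/def2-SVP in the gas phase and every barrier as measured from the minimum at the reactant end of the path. The bond orders are of Wiberg's kind, in the IAO basis.

Where do O10-C9 and C9-C7 stand near the start of the stretch? At 3% of the stretch of the path in which the bonds change, the electronic energy at B3LYP-D3(BJ)/def2-SVP in the gas phase is 4.7 kcal/mol above the minimum at the reactant end of the path, with O10-C9 at 1.54 Å (bond order 0.76), C9-C7 at 1.57 Å (0.86).

Where does the transition state lie? The transition state lies at 51% of the stretch of the path in which the bonds change.

How high does the climb reach there? The calculation gives a barrier of 17.9 kcal/mol above the minimum at the reactant end of the path, in electronic energy at ωB97M-V/def2-TZVP//B3LYP-D3(BJ)/def2-SVP in the gas phase. On the path itself the figure is a barrier of 19.0 kcal/mol above the minimum at the reactant end of the path, in electronic energy at B3LYP-D3(BJ)/def2-SVP in the gas phase. The blind forecast of 27.0 kcal/mol for the barrier in electronic energy above the minimum at the reactant end of the path at B3LYP-D3(BJ)/def2-SVP in the gas phase proved 8.0 kcal/mol too high.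

What remains of O10-C9 and C9-C7 at that transition state? At 51% of the stretch of the path in which the bonds change, the electronic energy at B3LYP-D3(BJ)/def2-SVP in the gas phase is 19.0 kcal/mol above the minimum at the reactant end of the path, with O10-C9 at 2.16 Å (bond order 0.18), C9-C7 at 2.04 Å (0.38). The path goes on beyond the point at 51% of that stretch: the energy there is still 8.9 kcal/mol above the minimum at the product end of the path. The step carries a reaction energy of 10.1 kcal/mol between the minima at the two ends of the path, in electronic energy at B3LYP-D3(BJ)/def2-SVP in the gas phase.

Which of O10-C9 and C9-C7 moves on sooner? The blind forecast that C9-C7 would change before O10-C9 along the path does not hold: along the path C9-C7 lags behind O10-C9. O10-C9 reaches half of its change at 21% of the stretch of the path in which the bonds change, while C9-C7 reaches half of its change at 47% of that stretch.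

By its bonds, how far along does the transition state stand? The blind forecast that the transition state would be central does not hold: early or late is judged here by the bond orders: on average the two breaking bonds have come 68% of their way at the transition state (early under 40%, late over 60%), which makes it late; the place on the way, in per cent of the stretch, is a second measure.

And the shape of the whole passage, one stage or two? The blind forecast that the path would run in two stages does not hold: the path runs in one stage.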